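Two bonds are at stake in `[H]/N=[C:9](/[N:2]=[C:7](C)C)[O:1]C>>C[O:1][C:7](C)(C)[N:2]=[C:9]=N`: C7-O1 forms and C9-O1 breaks. Its class: steps of two public data sets, computed anew, in which bonds between the same elements form, break and change their order in the same pattern. What does the reactant look like? It is an open chain, `[H]/N=[C:9](/[N:2]=[C:7](C)C)[O:1]C`, with two nitrogens and two carbons in a row: a terminal nitrogen carrying one hydrogen, then C9, then N2, then C7. C9 has a double bond to that terminal nitrogen and a single bond to N2, and it also bears O1, the oxygen of a methoxy group. N2 has a double bond to C7, and C7 carries two methyl groups. You will see that C7 bears no oxygen in the reactant. Where does O1 go? It takes its methyl group from C9 across to C7, and N2 stands between those two carbons. What has to change beside the two bonds you have met? C7-N2 drops to a single bond and C9-N2 rises to a double bond. The terminal nitrogen keeps its hydrogen, and both methyl groups stay on C7. At the saddle point O1, C7, N2 and C9 form a ring of four atoms. And what is new in the product, `C[O:1][C:7](C)(C)[N:2]=[C:9]=N`? C7 now bears the methoxy oxygen, two methyl groups and N2, while C9 bears its two nitrogens alone, with a double bond to each: a carbodiimide. Counted from the minimum at the reactant end of the path: electronic energies, gas phase, geometries from B3LYP-D3(BJ)/def2-SVP throughout. The barrier of this step: 49.7 kcal/mol at B3LYP/def2-SVP; 48.6 kcal/mol at B3LYP-D3(BJ)/def2-SVP; the move, -1.1 kcal/mol. Among the 72 steps of its class computed alike the median move is -0.7 kcal/mol; between -1.3 kcal/mol and -0.2 kcal/mol lie eight of ten: this step lies inside that span. What to allow for on a next step of this class computed alike: 0.6 kcal/mol around the barrier at B3LYP/def2-SVP with the class's median added, as in eight of ten or more of these steps. For this step too the sum came within the allowance: 49.0 kcal/mol, 0.4 kcal/mol from its barrier at B3LYP-D3(BJ)/def2-SVP; with nothing added the two barriers lie 1.1 kcal/mol apart; this step is itself among the 72 steps counted.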